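`CC(C)C[C:8]([C-:9](C(F)(F)F)[N+:3](C)=[CH2:7])=[O:1]`

At what C7-O1 distance does this step pass its transition state, and what does the passage cost in energy?

The reaction in question is `CC(C)C[C:8]([C-:9](C(F)(F)F)[N+:3](C)=[CH2:7])=[O:1]>>CC(C)C[C:8]1=[C:9](C(F)(F)F)[N:3](C)[CH2:7][O:1]1`.

The step drawn here, read from left to right, is a ring closure of an acyl azomethine ylide to a 4-oxazoline.

The reactant is drawn with a formal negative charge on C9 and a formal positive charge on N3. C9 also carries the trifluoromethyl group. C8 carries the carbonyl oxygen O1 and an isobutyl group, and N3 carries a methyl group and the methylene end C7. The drawn product is neutral and holds a five-membered ring.

One new bond is needed: C7-O1 forms. In the same step, N3-C7 drops to a single bond, C8-O1 drops to a single bond, and C9-C8 rises to a double bond.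

By bond order is meant the Wiberg bond order in the IAO basis, by charge the IAO charge, at B3LYP-D3(BJ)/def2-SVP.

The answer to the opening question lies at the saddle point, which has a single imaginary frequency of 248i cm-1 and a C7-O1 distance of 2.07 Å at the transition state. The finished ring has a C7-O1 distance of 1.45 Å at the product end of the path.

How far has the new bond come at the saddle point? The transition state carries a C7-O1 bond order of 0.35 at the transition state, and C7-O1 has covered 30% of the way to its product bond order. The three other bonds on the way to the ring stand at a C9-C8 bond order of 1.38, an N3-C7 bond order of 1.46 and a C8-O1 bond order of 1.45.

What happens to the charges on the two atoms of the new bond? The calculation starts from C7 with a charge of -0.17 e at the reactant end of the path and arrives at C7 with a charge of -0.03 e at the transition state. On the other atom it starts from O1 with a charge of -0.49 e at the reactant end of the path and arrives at O1 with a charge of -0.46 e at the transition state.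

Where does this point lie between reactant and product? This is an early transition state, and along the path the bonds change in one stage.

That leaves the energy. The level is ωB97M-V/def2-TZVP//B3LYP-D3(BJ)/def2-SVP in the gas phase, the energies are given in electronic energy and a barrier is counted from the reactant at its lowest located minimum, unless something else is named.

The passage through the saddle point costs a barrier that comes to 1.7 kcal/mol above the reactant at its lowest located minimum, in electronic energy at ωB97M-V/def2-TZVP//B3LYP-D3(BJ)/def2-SVP in the gas phase.

Where does the step end? The ring closure has a reaction energy that comes to -17.0 kcal/mol between the reactant and the product, each at its lowest located minimum, in electronic energy at ωB97M-V/def2-TZVP//B3LYP-D3(BJ)/def2-SVP in the gas phase.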